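`c1cncc([C:4](=[CH2:5])/[CH:8]=[CH:3]\[CH:9]=[CH:10]/[CH3:6])c1`

Notes to self, read off the drawing. C5 is a terminal methylene on C4, and C4 also carries the pyridine ring. At the far end of the chain, C6 is a methyl group on C10, and H6 sits on that methyl carbon.

The step as drawn: `c1cncc([C:4](=[CH2:5])/[CH:8]=[CH:3]\[CH:9]=[CH:10]/[CH3:6])c1>>c1cncc(/[C:4]([CH3:5])=[CH:8]/[CH:3]=[CH:9]\[CH:10]=[CH2:6])c1`.

As drawn, from left to right, this step is a [1,7]-sigmatropic hydrogen shift.

So the bond H6-C5 forms and the bond H6-C6 breaks. Along the chain, C4-C5 drops to a single bond, C3-C8 drops to a single bond, and C10-C9 drops to a single bond. Meanwhile C8-C4 rises to a double bond, C9-C3 rises to a double bond, and C6-C10 rises to a double bond.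

The forecaster pictured the hydrogen carried across a helical, antarafacial arrangement of the chain. It reasoned that the cost of a long transfer would be offset by cyclic delocalization at the saddle point. The forecaster reasoned that gains and losses in alkene substitution would largely cancel, and it expected a slight edge for the product from the ring-bearing alkene at C4.

So how high is the climb? Energies are given in electronic energy at ωB97M-V/def2-TZVP//B3LYP-D3(BJ)/def2-SVP in the gas phase, unless something else is named, and a barrier is counted from the reactant at its lowest located minimum. The calculation gives a 26.4 kcal/mol barrier in electronic energy above the reactant at its lowest located minimum at ωB97M-V/def2-TZVP//B3LYP-D3(BJ)/def2-SVP in the gas phase. The blind forecast of 24.0 kcal/mol for the barrier in electronic energy above the reactant at its lowest located minimum at ωB97M-V/def2-TZVP//B3LYP-D3(BJ)/def2-SVP in the gas phase was 2.4 kcal/mol too low.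

Now the kinds of energy, going on from that bare electronic number. With zero-point energy included, the climb comes out as a 24.1 kcal/mol barrier in electronic energy with zero-point energy above the reactant at its lowest located minimum at ωB97M-V/def2-TZVP//B3LYP-D3(BJ)/def2-SVP in the gas phase.

The next term is the heat taken up at constant pressure on going from the reactant to the saddle point, with vibrational and thermal motion counted.

Here the enthalpy count stands at a 23.1 kcal/mol barrier in enthalpy above the reactant at its lowest located minimum at ωB97M-V/def2-TZVP//B3LYP-D3(BJ)/def2-SVP in the gas phase. Free energy in the harmonic treatment comes next, with a 25.9 kcal/mol barrier in free energy (harmonic, 1 atm) above the reactant at its lowest located minimum at ωB97M-V/def2-TZVP//B3LYP-D3(BJ)/def2-SVP in the gas phase. Changing the standard state gives a 25.9 kcal/mol barrier in free energy (harmonic, 1 M) above the reactant at its lowest located minimum at ωB97M-V/def2-TZVP//B3LYP-D3(BJ)/def2-SVP in the gas phase. Treating the low modes separately yields a 25.3 kcal/mol barrier in free energy (low modes after Grimme, 1 atm) above the reactant at its lowest located minimum at ωB97M-V/def2-TZVP//B3LYP-D3(BJ)/def2-SVP in the gas phase. The same treatment at the other standard state yields a 25.3 kcal/mol barrier in free energy (low modes after Grimme, 1 M) above the reactant at its lowest located minimum at ωB97M-V/def2-TZVP//B3LYP-D3(BJ)/def2-SVP in the gas phase.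

Then the starting point. Everything so far counts from the reactant at its lowest located minimum. The minimum at the reactant end of the path is a starting point of its own, and from there the computed value is a 22.9 kcal/mol barrier in electronic energy above the minimum at the reactant end of the path at ωB97M-V/def2-TZVP//B3LYP-D3(BJ)/def2-SVP in the gas phase.

Last, where the step leads. First comes a -1.6 kcal/mol reaction energy in electronic energy between the minima at the two ends of the path at B3LYP-D3(BJ)/def2-SVP in the gas phase. Next comes a -0.5 kcal/mol reaction energy in electronic energy between the minima at the two ends of the path at ωB97M-V/def2-TZVP//B3LYP-D3(BJ)/def2-SVP in the gas phase. Then comes a -2.2 kcal/mol reaction energy in electronic energy between the separate, relaxed molecules of the two sides at ωB97M-V/def2-TZVP//B3LYP-D3(BJ)/def2-SVP in the gas phase. The blind forecast of -1.5 kcal/mol for the reaction energy in electronic energy between the separate, relaxed molecules of the two sides at ωB97M-V/def2-TZVP//B3LYP-D3(BJ)/def2-SVP in the gas phase was 0.7 kcal/mol too high, which counts as a hit.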